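`CC(C)(C)[CH:1]=[N+:9]=[N-:2].[CH:8]#[CH:7]>>CC(C)(C)[C@@H:1]1[N:9]=[N:2][CH:7]=[CH:8]1`

`c1ccc([CH:1]=[N+:9]=[N-:2])cc1.[CH:8]#[CH:7]>>c1ccc([C@@H:1]2[N:9]=[N:2][CH:7]=[CH:8]2)cc1`

Each of the two reactions drawn here, read from left to right, is a 1,3-dipolar cycloaddition of a diazo compound to an alkyne.

What stays the same in both reactions is the reacting core. In the tert-butyl member and the phenyl member alike, the alkyne is ethyne, its carbons C7 and C8 joined by a triple bond and each bearing one hydrogen. The diazo compound supplies a chain of three atoms: C1, which bears one hydrogen; the central nitrogen N9, with a formal positive charge; and the terminal nitrogen N2, with a formal negative charge. Two bonds form: C1-C8 joins the diazo carbon to one alkyne carbon, and N2-C7 joins the terminal nitrogen to the other. No bond breaks outright, but C1-N9 drops to a single bond and C8-C7 drops to a double bond. The one group that differs stands on C1: a tert-butyl group in the tert-butyl member, a phenyl group in the phenyl member. It is therefore attached directly to an atom that gains a bond. Each product is a neutral five-membered ring of C1, N9, N2, C7 and C8, with one double bond between N9 and N2 and another between C7 and C8. C1 is the ring atom that carries the varied group.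

The kind of energy and the medium stay the same throughout: electronic energy, in the gas phase; the energies at both levels rest on the geometries optimised at B3LYP-D3(BJ)/def2-SVP; the two barriers have one kind of zero: the separated molecules; gaps of 1.0 kcal/mol or less are left uncalled. At B3LYP/def2-SVP, the tert-butyl member has a barrier of 15.5 kcal/mol and the phenyl member one of 17.8 kcal/mol, a gap of 2.3 kcal/mol with the tert-butyl member as the lower. At B3LYP-D3(BJ)/def2-SVP the barrier is 9.8 kcal/mol for the tert-butyl member and 12.6 kcal/mol for the phenyl member; the tert-butyl member's is the lower by 2.8 kcal/mol. The barriers move by -5.7 kcal/mol for the tert-butyl member and by -5.2 kcal/mol for the phenyl member between B3LYP/def2-SVP and B3LYP-D3(BJ)/def2-SVP; taken as the phenyl member's barrier less the tert-butyl member's, the gap is +2.3 kcal/mol at B3LYP/def2-SVP and +2.8 kcal/mol at B3LYP-D3(BJ)/def2-SVP, a move of 0.5 kcal/mol. Across 327 counted pairs of 313 reactions in this class, the sizes of the moves have these medians: 6.9 kcal/mol for a barrier, 0.7 kcal/mol for a gap; for eight of ten gaps the move is 1.8 kcal/mol or less; of the 238 pairs whose gap is called at B3LYP/def2-SVP, the order is kept at B3LYP-D3(BJ)/def2-SVP by 184, turned round by 11 and too close to call for 43; the count holds this pair too. Turning to a further pair of the class, the gap at B3LYP-D3(BJ)/def2-SVP is usually found within 1.8 kcal/mol of the gap at B3LYP/def2-SVP; against a gap's 0.7 kcal/mol, a barrier's own median move is 6.9 kcal/mol: twice as much or more; what is counted is how the change of level carries through a pair, not the error of either level. The gap of this pair moves by 0.5 kcal/mol, which lies within the 1.8 kcal/mol of eight in ten; the tert-butyl member has the lower barrier at B3LYP/def2-SVP and at B3LYP-D3(BJ)/def2-SVP alike: the order holds.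

How often such an estimate holds was counted on some computed cases of the class; for further cases it may hold less often.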